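Which bonds have to be made and broken in `C1CC1[C:7]#[N+:8][O-:2].C[C:6](C)=[CH2:9]>>C[C:6]1(C)[C:7](C2CC2)=[N:8][O:2][CH2:9]1`? Two have to be made: C7-C6 and O2-C9. Nothing breaks outright, but two multiple bonds give up order: C7-N8 drops to a double bond and C6-C9 drops to a single bond.

Where do you look next? Start with the left-hand partner, `[O-:2][N+:8]#[C:7]C1CC1`, a nitrile oxide. You read a chain of three atoms, C7, N8 and O2, with a triple bond between C7 and N8, a formal plus on N8 and a formal minus on O2. C7 carries the cyclopropyl ring, and none of that ring's bonds is on our list. Now take the other partner, `[CH2:9]=[C:6](C)C`, an alkene with one double bond, C6-C9. C6 carries two methyl groups, and C9 is the bare methylene end.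

How do the ends pair up? Read it off the product, `C[C:6]1(C)[CH2:9][O:2][N:8]=[C:7]1C1CC1`. C7 is joined to C6, the carbon with the two methyl groups, and O2 is joined to the methylene carbon C9. So the chain of three atoms and the two alkene carbons close a five-membered ring, and going round it you meet C6, C7, N8, O2 and C9. What about the neighbours? C6 ends up with four carbon neighbours: its two methyl groups, C7 and C9. N8 and O2 are drawn with a single bond on both sides of the arrow, and the formal charges of the left-hand partner are gone from the product as drawn.

Both new bonds belong to the same step, and the calculation has one saddle point for it, where the reacting atoms C6, C7, N8, O2 and C9 form a ring. How high is that saddle point?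

No structure was relaxed in a solvent: each number there rests on single points at the gas-phase geometries and is set against the gas phase; energies are electronic, at B3LYP-D3(BJ)/def2-SVP, the barrier counted from the complex of the two partners; 0.5 kcal/mol or less counts as about the same. The calculation gives this step a barrier of 20.1 kcal/mol in the gas phase. In the conductor-like model acetonitrile raises the barrier by 0.5 kcal/mol and toluene raises it by 0.2 kcal/mol: both count as about the same as in the gas phase. In SMD acetonitrile raises the barrier by 0.6 kcal/mol and toluene raises it by 0.6 kcal/mol. Which of the two continuum models is used, the conductor-like one or SMD, moves the barrier by no more than 0.5 kcal/mol for either solvent. The cyclopropyl ring on C7 stays whole in the product as drawn. The charges are IAO charges. The labelled atoms are C7, N8 and O2 of the nitrile oxide and C6 and C9 of the alkene, and at them C7-C6 and O2-C9 form, C7-N8 drops to a double bond and C6-C9 drops to a single bond. Signs aside, the labelled atoms bear 0.29 e less charge at the transition state than at the reactant end of the path. In every 100 steps computed alike whose labelled atoms bear over 0.10 e less charge, signs aside, at the transition state, acetonitrile in the conductor-like model lowers the barrier in 31, raises it in 33 and leaves it about the same in 36: this step belongs to the 36 with about the same barrier; in SMD acetonitrile raises this step's barrier.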